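In `CCC[C:4]#[N+:6][N-:8]C.C/[CH:5]=[N:2]/C>>CCC[C:4]1=[N:6][N:8](C)[C@H:5](C)[N:2]1C`, the substituents can be read directly from the labels. A propyl group sits on C4, and a methyl group sits on N8. N6 stands between these two atoms, bonded to both, and carries the positive formal charge, while N8 carries the negative one. In the second molecule, C5 bears a methyl group and one hydrogen, and N2 bears a methyl group. Each of C4, N8, C5 and N2 thus carries an alkyl group. The step drawn here, read from left to right, is a 1,3-dipolar cycloaddition of a nitrile imine to an imine.

Two bonds form, C4-N2 and N8-C5. They join the two molecules, and the product as drawn holds a five-membered ring of C4, N6, N8, C5 and N2. C5 is a stereocentre in the product as drawn. C4-N6 is drawn as a triple bond on the left and as a double bond on the right, and N2-C5 drops to a single bond. N6-N8 is drawn single on both sides.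

The drawn structures stop there, and the path itself has to come from the calculation. Throughout, energies are given in electronic energy at B3LYP-D3(BJ)/def2-SVP in the gas phase and a barrier is counted from the complex of the two partners, unless something else is named. The bond orders are of Wiberg's kind, in the IAO basis and the charges are IAO charges.

Where does the transition state lie? The transition state lies at 23% of the stretch of the path in which the bonds change. For the pairs C4 with N2 and N8 with C5, the point at 23% of the stretch of the path in which the bonds change has an electronic energy at B3LYP-D3(BJ)/def2-SVP in the gas phase of 8.4 kcal/mol above the complex of the two partners, with 2.15 Å for C4-N2 (bond order 0.26), 2.46 Å for N8-C5 (0.17). How high is the barrier? The climb comes out as an 8.4 kcal/mol barrier at B3LYP-D3(BJ)/def2-SVP in the gas phase, in electronic energy, above the complex of the two partners. Beside it stands a 9.9 kcal/mol barrier at ωB97M-V/def2-TZVP//B3LYP-D3(BJ)/def2-SVP in the gas phase, in electronic energy, above the complex of the two partners. How far have the two forming bonds come at the transition state? Early or late is judged here by the bond orders: on average the two forming bonds have come 20% of their way at the transition state (early under 40%, late over 60%), which makes it early; the place on the way, in per cent of the stretch, is a second measure.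

Do C4-N2 and N8-C5 change together or one after the other? Along the path C4-N2 changes before N8-C5. Taken bond by bond, C4-N2 reaches half of its change at 37% of the stretch of the path in which the bonds change, and N8-C5 reaches half of its change at 59% of that stretch. The path has a single stage.

Turning once more to C4-N2 and N8-C5, the point at 98% of the stretch of the path in which the bonds change has an electronic energy at B3LYP-D3(BJ)/def2-SVP in the gas phase of 42.3 kcal/mol below the complex of the two partners, with 1.43 Å for C4-N2 (bond order 1.02), 1.51 Å for N8-C5 (0.94). The point at 98% of that stretch is not the path's end: its energy stands 12.3 kcal/mol above the minimum at the product end of the path. The calculation gives a -54.6 kcal/mol reaction energy at B3LYP-D3(BJ)/def2-SVP in the gas phase, in electronic energy, between the minima at the two ends of the path.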